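`C/[N:4]=[N+:1](\C)[N-:8]C(=O)C(F)(F)F.COC[C:5]#[CH:2]>>COC[C:5]1=[CH:2][N:4](C)[N:1](C)[N:8]1C(=O)C(F)(F)F`

`C/[N:4]=[N+:1](\C)[N-:8]C(=O)C(F)(F)F.c1cc([C:5]#[CH:2])ccn1>>C[N:4]1[N:1](C)[N:8](C(=O)C(F)(F)F)[C:5](c2ccncc2)=[CH:2]1`

Read from left to right, both reactions drawn here are of one class: each is a 1,3-dipolar cycloaddition of an azimine to an alkyne.

The single change between the two structures is the group on C5: the methoxymethyl member has a methoxymethyl group at that carbon, the 4-pyridyl member a 4-pyridyl group. The azimine is the same molecule in both reactions, a chain of three nitrogen atoms, N4, N1 and N8. N4 carries a methyl group and is double-bonded to N1. N1 carries a methyl group and the formal positive charge, and N8 carries the formal negative charge and a trifluoroacetyl group. The alkyne in each reaction has the triple bond C2-C5, with a hydrogen on C2. In the methoxymethyl member, C5 is bonded to a methylene carbon, which carries an ether oxygen bearing a methyl group. In the 4-pyridyl member, C5 is bonded to the ring carbon para to the nitrogen of a six-membered pyridine ring. In both reactions two bonds form, N4-C2 and N8-C5, and none breaks as drawn; N4-N1 drops to a single bond, and C2-C5 becomes a double bond. The changed group stands directly on a reacting atom, as C5 is one end of the new bond N8-C5. The products are neutral five-membered rings of N4, N1, N8, C5 and C2, with a double bond between C5 and C2, the varied group on C5 and the trifluoroacetyl group on the adjacent N8.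

The two barriers have the same kind of zero: the separated molecules; electronic energy and the level B3LYP-D3(BJ)/def2-SVP apply to every barrier here; the geometries come from the gas phase for both media; a gap is called only where it is larger than 1.0 kcal/mol.

The methoxymethyl member comes to a barrier of 3.5 kcal/mol in the gas phase, the 4-pyridyl member to one of 5.8 kcal/mol; the gap is 2.3 kcal/mol, and the lower barrier is the methoxymethyl member's.

In a conductor-like polarizable continuum model of toluene the barrier is 6.7 kcal/mol for the methoxymethyl member and 8.1 kcal/mol for the 4-pyridyl member; the gap is 1.4 kcal/mol, and the lower barrier is the methoxymethyl member's.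

From the gas phase to the conductor-like model of toluene the methoxymethyl member's barrier moves by +3.2 kcal/mol and the 4-pyridyl member's by +2.3 kcal/mol; with its sign, as the 4-pyridyl member's barrier less the methoxymethyl member's, the gap reads +2.3 kcal/mol and then +1.4 kcal/mol: a move of 0.9 kcal/mol.

With 532 pairs of 359 reactions of this class counted, the median size of a barrier's move is 2.0 kcal/mol, that of a gap's move 0.6 kcal/mol; 1.2 kcal/mol or less is the move of eight gaps in ten; where the gap is called in the gas phase, in 355 pairs, the order holds in the conductor-like model of toluene in 325, turns in 2 and is too close to call in 28; the count takes in this pair too.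

If a further pair of this class is in question, the gap in the conductor-like model of toluene is estimated as the gap in the gas phase, plus or minus 1.2 kcal/mol in eight cases of ten; against a gap's 0.6 kcal/mol, a barrier's own median move is 2.0 kcal/mol: twice as much or more; how true the continuum model is lies outside these numbers.

This pair's own move of the gap, 0.9 kcal/mol, lies within the 1.2 kcal/mol that covers eight cases of ten; the methoxymethyl member has the lower barrier in the gas phase and in the conductor-like model of toluene alike: the order holds.

How often such an estimate holds was counted on some computed cases of the class; for further cases it may hold less often.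

With the geometries unchanged, a better level, ωB97M-V/def2-TZVP, gives gas-phase barriers of 10.1 kcal/mol for the methoxymethyl member and 12.8 kcal/mol for the 4-pyridyl member.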